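The benzene ring with its chlorine, the six-membered cyclic carbamate fused to it, the trifluoromethyl group on that ring and the methylene link to the alkene stay the same on both sides of the step, and that is where your question about this hydrogen's move begins. Here is the whole step: `[CoH:4]<-1(<-[C-:2]#[O+])(<-[CH2:1]=[CH:3]1C[C@]1(C(F)(F)F)OC(Nc2ccc(Cl)cc12)=O)(<-[C-]#[O+])<-[C-]#[O+]>>[Co:4](<-[C-]#[O+])(<-[C-:2]#[O+])([CH2:1][CH2:3]C[C@]1(c2c(NC(O1)=O)ccc(Cl)c2)C(F)(F)F)<-[C-]#[O+]`. What happens here is a hydride shift from cobalt to the inner carbon of a bound alkene. In the starting complex Co4 bears three carbon monoxide ligands. The alkene starts lined up with the bond from Co4 to H4. C3-H4 forms while Co4-H4 and Co4-C3 turn into an agostic contact. It is not drawn, but at the end H4 and C3 are still held by Co4, an agostic contact. A neural network potential named OrbMol v2 supplied energies and coordinates; OrbMol v2 imitates ωB97M-V/def2-TZVPD, and a small network taught at that level on like steps corrected energies and geometries alike. All three points were calculated as singlets.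

The forecaster had the drawing, the kind of step, the method and a note on the starting form, but no number. The forecaster judged the metal electronically saturated at the start and reasoned that the shift would leave an electron-poorer alkyl, with part of the loss recovered if the new carbon-hydrogen bond leaned back toward cobalt. It reasoned that cobalt-hydrogen bonds in carbonyl complexes are weak and fairly acidic, and that the carbonyls draw charge from the metal, so the hydrogen would move easily. It also took the carbonyl of C2 to weaken that bond further, and with the alkene already in place it expected little reorganisation and a low barrier. The forecaster reasoned that C1 would stay on the metal as a primary alkyl, the less crowded arrangement, and that the electron-pulling trifluoromethyl and carbamate groups would make C3 slightly more receptive to hydride, while their bulk would matter little. It judged that the new carbon-hydrogen and metal-carbon bonds would pay for the lost metal-hydrogen bond and side-on hold, with the unsaturation cost offsetting much of the gain, and it expected a mildly downhill step ending in an agostic minimum. With that low barrier and slight drive, it expected an early to middling saddle, the cobalt-hydrogen bond stretched only slightly and the new carbon-hydrogen bond still long.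

Now the calculation, starting with the geometry. At the transition state C3-H4 is 1.65 Å, after the step 1.17 Å, and for C3-H4 at the saddle point the guess was 1.72 Å, 0.07 Å too long. Co4-H4 runs from 1.48 Å through 1.49 Å in the transition structure to 1.74 Å, and for Co4-H4 at the saddle the guess came to 1.53 Å, 0.04 Å too long. Before the step Co4-C3 is 2.23 Å, at the saddle point 2.14 Å, after the step 2.23 Å. C3-C1 is 1.36 Å before the step, 1.40 Å at the saddle and 1.50 Å after the step, and Co4-C1 goes from 2.08 Å in the transition state to 1.96 Å after the step. The angle C1-Co4-H4 measures 89° at the saddle point, and at the saddle point the angle Co4-H4-C3 comes to 86°. On Co4, C2 starts opposite H4, and at the end it stands beside H4.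

Next come the energies. Gas-phase electronic energy is meant, measured from the starting form. This step has an activation barrier of 2.0 kcal/mol. The path was traced from one initial conformer. The guess for the barrier, 6.0 kcal/mol, ended up 4.0 kcal/mol too high. The end lies 5.6 kcal/mol below the start, and for the end minus the start the forecast came to -4.0 kcal/mol, 1.6 kcal/mol too high. The same saddle point gives a return barrier of 7.6 kcal/mol. In one direction, forward or back, the barrier is near the method's error. The electronic energies include no zero-point energy, and a hydrogen moves in this step. One arrangement of the ligands was computed, and no other reactive group of the molecule was examined. The other steps of the cycle were not computed. The drawing fixed which carbon ends on cobalt, and the calculation did not choose it.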